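In `C[C:1]#[N+:7][O-:2]` a methyl group sits on C1, which is drawn with a triple bond to the positively charged N7, and N7 carries the negatively charged O2. In `CC(=O)C1=CC(=O)[CH:5]=[CH:6]C1=O` the reacting atoms C5 and C6 are the two ends of a ring double bond, each bearing one hydrogen and each standing next to a ring carbonyl group. The other double bond of that six-membered ring carries an acetyl group and takes no part in the step. The labelled reaction is `C[C:1]#[N+:7][O-:2].CC(=O)C1=CC(=O)[CH:5]=[CH:6]C1=O>>CC(=O)C1=CC(=O)[C@@H:5]2[C:1](C)=[N:7][O:2][C@@H:6]2C1=O`. Two bonds form: C1-C5 is a new bond, and O2-C6 is a new bond. In the drawn structures C1-N7 drops to a double bond and C5-C6 drops to a single bond. The product `CC(=O)C1=CC(=O)[C@@H:5]2[C:1](C)=[N:7][O:2][C@@H:6]2C1=O` thus holds a new five-membered ring fused to the six-membered one, with C5 and C6 as stereocentres. At the saddle point the reacting atoms form a ring of five atoms. The saddle point and the minima on both sides were optimised at B3LYP-D3(BJ)/def2-SVP in the gas phase, and every other level enters as a single point on those structures.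

How high is the barrier at the geometry's own level, and what do the other levels give for it? What does each level give for the reaction energy? By how much does each barrier differ from that of the geometry's own level? A convention comes before any answer: unless something else is named, an energy here is an electronic energy at B3LYP-D3(BJ)/def2-SVP in the gas phase, and a barrier is counted from the separated molecules.

The optimisation level yields a 2.3 kcal/mol barrier in electronic energy above the separated molecules at B3LYP-D3(BJ)/def2-SVP in the gas phase. The levels are taken one basis set after another within one functional, then likewise for the other. The next result is a 1.0 kcal/mol barrier in electronic energy above the separated molecules at B3LYP-D3(BJ)/6-31G(d)//B3LYP-D3(BJ)/def2-SVP in the gas phase. Then comes a 5.4 kcal/mol barrier in electronic energy above the separated molecules at B3LYP-D3(BJ)/def2-TZVP//B3LYP-D3(BJ)/def2-SVP in the gas phase. With the other functional the calculation finds a 1.7 kcal/mol barrier in electronic energy above the separated molecules at PBE0-D3(BJ)/def2-SVP//B3LYP-D3(BJ)/def2-SVP in the gas phase. The remaining single point gives a 4.3 kcal/mol barrier in electronic energy above the separated molecules at PBE0-D3(BJ)/def2-TZVP//B3LYP-D3(BJ)/def2-SVP in the gas phase.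

The reaction energies are taken in the same order. For the geometry's own level the result is a -35.0 kcal/mol reaction energy in electronic energy between the separate, relaxed molecules of the two sides at B3LYP-D3(BJ)/def2-SVP in the gas phase. It is accompanied by a -38.4 kcal/mol reaction energy in electronic energy between the separate, relaxed molecules of the two sides at B3LYP-D3(BJ)/6-31G(d)//B3LYP-D3(BJ)/def2-SVP in the gas phase. The third entry is a -31.4 kcal/mol reaction energy in electronic energy between the separate, relaxed molecules of the two sides at B3LYP-D3(BJ)/def2-TZVP//B3LYP-D3(BJ)/def2-SVP in the gas phase. The computed values for the other functional are a -41.7 kcal/mol reaction energy in electronic energy between the separate, relaxed molecules of the two sides at PBE0-D3(BJ)/def2-SVP//B3LYP-D3(BJ)/def2-SVP in the gas phase and a -39.6 kcal/mol reaction energy in electronic energy between the separate, relaxed molecules of the two sides at PBE0-D3(BJ)/def2-TZVP//B3LYP-D3(BJ)/def2-SVP in the gas phase.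

The shifts of the barrier come next, again level by level. In electronic energy in the gas phase, the change from B3LYP-D3(BJ)/def2-SVP to B3LYP-D3(BJ)/6-31G(d)//B3LYP-D3(BJ)/def2-SVP lowers the barrier, counted from the separated molecules, by 1.2 kcal/mol. In electronic energy in the gas phase, the change from B3LYP-D3(BJ)/def2-SVP to B3LYP-D3(BJ)/def2-TZVP//B3LYP-D3(BJ)/def2-SVP raises the barrier, counted from the separated molecules, by 3.1 kcal/mol. In electronic energy in the gas phase, the change from B3LYP-D3(BJ)/def2-SVP to PBE0-D3(BJ)/def2-SVP//B3LYP-D3(BJ)/def2-SVP moves the barrier, counted from the separated molecules, by 0.5 kcal/mol, which counts as about the same. In electronic energy in the gas phase, the change from B3LYP-D3(BJ)/def2-SVP to PBE0-D3(BJ)/def2-TZVP//B3LYP-D3(BJ)/def2-SVP raises the barrier, counted from the separated molecules, by 2.1 kcal/mol.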